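The acetyl member is `C[C:7]#[N+:4][CH2-:2].CC(=O)[C:5](C)=[CH2:9]>>CC(=O)[C@@:5]1(C)[C:7](C)=[N:4][CH2:2][CH2:9]1`, and the trifluoromethyl member is `C[C:7]#[N+:4][CH2-:2].C[C:5](C(F)(F)F)=[CH2:9]>>C[C:7]1=[N:4][CH2:2][CH2:9][C@:5]1(C)C(F)(F)F`.

The two reactions shown share their class: either one, taken from left to right as drawn, is a 1,3-dipolar cycloaddition of a nitrile ylide to an alkene.

An acetyl group on C5 in one, a trifluoromethyl group on C5 in the other: that is the single change between the acetyl member and the trifluoromethyl member. The left-hand side of each member holds two molecules. One is the nitrile ylide, with a methyl group on C7, a positive charge on N4 and a negative charge on the methylene carbon C2. The other is an alkene with a methylene end at C9, and its C5 carries a methyl group and the changed group. The right-hand side of each member holds one molecule with a five-membered ring. That ring runs from C5 through C7, N4, C2 and C9 and closes back on C5. Both members have the same new bonds, C7-C5 and C2-C9. C5-C9 drops to a single bond. The carbon-nitrogen triple bond of the ylide is drawn as a double bond in the ring, and the two formal charges are gone. The changed group sits directly on C5, an atom whose bonds change, on both sides of each member. The carbonyl carbon of the acetyl group is bonded to C5, as is the carbon of the trifluoromethyl group; the carbonyl oxygen and the three fluorine atoms lie two bonds from C5.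

Structures are not part of the comparison: reactants and products are those of B3LYP-D3(BJ)/def2-SVP, and so are the harmonic frequencies; lower means further towards the negative; at 1.0 kcal/mol or less apart, two reaction energies are too close to call; only the kind of energy changes; level and medium stay B3LYP-D3(BJ)/def2-SVP and the gas phase; a reaction energy is, for both members, the difference between the separate, relaxed molecules of the two sides, left-hand side subtracted from right-hand side; in the free energies the temperature is 298.15 K and each molecule is an ideal gas at 1 atm; two molecules end as one in both reactions: translation and rotation are given up for vibration, a loss of entropy that the free energy counts and the electronic energy does not.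

In electronic energy, -68.4 kcal/mol is computed as the reaction energy of the acetyl member, -72.9 kcal/mol as that of the trifluoromethyl member; the two differ by 4.5 kcal/mol, with the trifluoromethyl member the lower.

In free energy the acetyl member shows a reaction energy of -48.8 kcal/mol, the trifluoromethyl member one of -52.8 kcal/mol, so that the trifluoromethyl member lies 4.0 kcal/mol lower.

The difference, the trifluoromethyl member's reaction energy less the acetyl member's, is what a formal exchange would cost or give: the trifluoromethyl member's reaction forwards together with the acetyl member's backwards.

Between electronic energy and free energy the shifts in reaction energy are +19.6 kcal/mol for the acetyl member, +20.1 kcal/mol for the trifluoromethyl member; with its sign, the difference is -4.5 kcal/mol before and -4.0 kcal/mol after the change, 0.5 kcal/mol apart.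

In this class, where 328 pairs of 315 reactions are counted, by size, reaction energies shift by 19.5 kcal/mol in the median and differences change by 0.5 kcal/mol; eight in ten differences change by no more than 0.9 kcal/mol; a lower member can be named in electronic energy in 225 pairs: in free energy the same member is lower in 198, the other in none, and the call is too close in 27; this pair was itself counted for the class.

If a pair is a new one of this class, the difference in electronic energy serves as the estimate in free energy, to within 0.9 kcal/mol eight times out of ten; the ranking is kept in 198 of 225 ranked pairs; single reaction energies are shifted at least twice as much, 19.5 kcal/mol against 0.5 kcal/mol in the median; the counts compare one setting with the other and give no verdict on the harmonic treatment.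

The rule, applied to this pair, misses by 0.5 kcal/mol, within the 0.9 kcal/mol allowed; in electronic energy as in free energy, the lower reaction energy belongs to the trifluoromethyl member.

How often such an estimate holds was counted on some computed cases of the class; for further cases it may hold less often.

On the same geometries the more reliable ωB97M-V/def2-TZVP gives electronic reaction energies of -75.5 kcal/mol for the acetyl member and -79.1 kcal/mol for the trifluoromethyl member.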